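The forecaster thought of the small ring at once on seeing this step: `C/[N:4]=[N+:1](\C)[N-:3]C(=O)C(F)(F)F.C1[CH:7]=[CH:2]1>>C[N:4]1[N:1](C)[N:3](C(=O)C(F)(F)F)[C@@H:2]2C[C@H:7]12`. As drawn, from left to right, this step is a 1,3-dipolar cycloaddition of an azimine to an alkene. Partner A is `C/[N:4]=[N+:1](\C)[N-:3]C(=O)C(F)(F)F`, which bears N1, N3 and N4, and partner B is `[CH:2]1=[CH:7]C1`, which bears C2 and C7. Partner B is a three-membered ring in which C2 and C7 share a double bond and a methylene group closes the ring. Partner A is an open chain of three nitrogen atoms with N1 in the middle. N1 carries a formal positive charge and a methyl group. N4, joined to N1 by a double bond as drawn, carries the second methyl group. N3 carries a formal negative charge and the trifluoroacetyl group. In the product as drawn, N4-C7 and N3-C2 are new bonds, so the three nitrogen atoms and the two former alkene carbons now stand in one ring, and the three-membered ring stays beside it. N4-N1 drops to a single bond, and C7-C2 drops to a single bond.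

The forecaster reasoned that a double bond held in so small a ring should react very readily with partner A. It reasoned that partner A should itself be a rather reactive molecule. The forecaster expected much energy to be set free when the ring loses its double bond, and it concluded that the barrier should be low. The forecaster argued that the trifluoroacetyl group should spread the negative charge of N3 into its carbonyl. That would make N3 the weaker nucleophile, and its bond to C2 should trail the bond from N4 to C7. N4, with only a methyl group, was expected to be the richer end in electrons. The forecaster concluded that a low barrier and a strongly exothermic step should put the saddle point early. Both forming bonds would then be long at that point, and the one at N3 would be the longer of the two.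

The energies come next. The level is B3LYP-D3(BJ)/def2-TZVP//B3LYP-D3(BJ)/def2-SVP in the gas phase and the energies are given in enthalpy, unless something else is named; a barrier is counted from the separated molecules. On this surface the path runs in one stage, and the saddle point that crowns it has a single imaginary frequency of 253i cm-1. How high does that saddle point stand? The calculation finds a barrier in enthalpy above the separated molecules at B3LYP-D3(BJ)/def2-TZVP//B3LYP-D3(BJ)/def2-SVP in the gas phase that comes to 3.3 kcal/mol. The blind forecast of 8.0 kcal/mol for the barrier in enthalpy above the separated molecules at B3LYP-D3(BJ)/def2-TZVP//B3LYP-D3(BJ)/def2-SVP in the gas phase came out 4.7 kcal/mol too high. For the step as a whole, the computed result is a reaction energy of -51.1 kcal/mol in enthalpy between the separate, relaxed molecules of the two sides at B3LYP-D3(BJ)/def2-TZVP//B3LYP-D3(BJ)/def2-SVP in the gas phase.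

The two molecules at the saddle point can also be examined one at a time. The electronic distortion energy of partner A at B3LYP-D3(BJ)/def2-SVP in the gas phase, 4.6 kcal/mol, and that of partner B, 4.4 kcal/mol, are about the same. The contact between them appears as an electronic interaction energy of -11.6 kcal/mol between the two distorted partners at the transition state at B3LYP-D3(BJ)/def2-SVP in the gas phase. The orbitals of the two separate molecules offer one comparison: the gap from the HOMO of partner B to the LUMO of partner A at B3LYP-D3(BJ)/def2-SVP, 4.2 eV, is smaller than the gap from the HOMO of partner A to the LUMO of partner B at B3LYP-D3(BJ)/def2-SVP, 7.2 eV.

The geometry of the saddle point remains, and the two new bonds are the place to start. The optimised structure has N4-C7 at 2.24 Å at the transition state, set against N4-C7 at 1.45 Å at the product end of the path. The blind forecast of 2.25 Å for N4-C7 at the transition state came out 0.01 Å too long, which counts as a hit. The second new bond comes out in the same way, with N3-C2 at 2.29 Å, set against N3-C2 at 1.45 Å at the product end of the path. The blind forecast of 2.40 Å for N3-C2 at the transition state came out 0.11 Å too long, which counts as a hit.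

How far have the bonds changed at this point? The charges are IAO charges and the bond orders are of Wiberg's kind, in the IAO basis, at B3LYP-D3(BJ)/def2-SVP. The two forming bonds carry a bond order of 0.27 for N4-C7 at the transition state and a bond order of 0.22 for N3-C2. The two bonds already present in the starting molecules carry a bond order of 1.42 for N4-N1 and a bond order of 1.61 for C7-C2. N4-C7 has covered 27% of the way to its product bond order, and N3-C2 has covered 22% of the way to its product bond order. In the motion across the saddle point, N4-C7 makes up 62% of the stretching of the two forming bonds in the imaginary mode, and N3-C2 makes up 38% of the stretching of the two forming bonds in the imaginary mode. On average the two forming bonds stand at 25% of their change in bond order at the transition state. As for where the saddle point lies along the path, the blind forecast that the transition state would be early holds: the saddle point is early. This step's reaction energy is better taken from ωB97M-V/def2-TZVP, which on the same geometries gives -61.9 kcal/mol in enthalpy.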